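Take the drawing and look at which groups sit on the reacting atoms: `[F:9][C:7][F:5].Fc1ccccc1[C:3]#[C:1]C(F)(F)F>>Fc1ccccc1[C:3]1=[C:1](C(F)(F)F)[C@:7]1([F:9])[F:5]`. The step drawn here, read from left to right, is an addition of a singlet carbene to an alkyne (a cyclopropene forms).

You see two molecules on the left, and no formal charge is drawn on either. One is difluorocarbene: a single carbon, C7, bonded to the two fluorine atoms F9 and F5 and to nothing else. The other is an alkyne with a different group on each end of its triple bond. Which groups are they? C3 carries a benzene ring, and that ring has a fluorine on the carbon next to the one bonded to C3. C1 carries a trifluoromethyl group. Does either alkyne carbon bear a hydrogen? No: each has its one substituent and the triple bond. Which bonds must form, then? Look for the atoms that the right-hand side links: two bonds form, C7-C3 and C7-C1, and the carbene carbon ends up attached to both alkyne carbons. What is new in the product? A three-membered ring made of C3, C1 and C7. Its C3-C1 bond is drawn double where the alkyne has it triple, and C7 now has four bonds, to F9, F5, C3 and C1.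

Barriers from the separated molecules, in electronic energy, in the gas phase, on geometries optimised at B3LYP-D3(BJ)/def2-SVP. +1.2 kcal/mol: by so much this step's barrier moves from M06-2X/def2-TZVP, 12.0 kcal/mol, to ωB97M-V/def2-TZVP, 13.2 kcal/mol. For that change the class's median is +1.6 kcal/mol over 82 steps computed alike; eight of ten lie between +1.0 kcal/mol and +1.9 kcal/mol; this step lies inside that span. For a next step computed alike expect the barrier at ωB97M-V/def2-TZVP within 0.6 kcal/mol of its barrier at M06-2X/def2-TZVP plus the class's median: eight of ten or more of the counted steps lay inside. If nothing is added, this step's barrier at M06-2X/def2-TZVP is 1.2 kcal/mol off the one at ωB97M-V/def2-TZVP; with the median added the sum reads 13.6 kcal/mol and misses by 0.4 kcal/mol: within the allowance. This step is itself among the 82 steps counted.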